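Notes to self on one cycloaddition, `COC(=O)[N-:2][N+:6](C)=[CH2:7].COC[C:8]#[C:4]C>>COC[C:8]1=[C:4](C)[CH2:7][N:6](C)[N:2]1C(=O)OC`. Start with what sits where. In the dipole `[CH2:7]=[N+:6](C)[N-:2]C(=O)OC`, C7 is a bare methylene end on the cationic N6, which also carries a methyl group. N2 holds the formal negative charge and is bonded to the carbonyl carbon of a methyl ester group. In the alkyne `C[C:4]#[C:8]COC`, C4 carries a methyl group and C8 a methoxymethyl group. C7-C4 forms and N2-C8 forms in the same step, so a ring closes. The product `COCC1=C(C)CN(C)N1C(=O)OC` contains a five-membered ring as drawn.

What would one expect from the drawings alone? The forecaster reasoned that an alkyne with only alkyl-type groups should be a poor partner for the dipole. It reasoned that the ester group on N2 should spread out the negative charge and make the dipole sluggish. The dipole was also expected to pay for bending away from its conjugated shape. All of this should push the barrier up, the forecaster argued. For the reaction energy, the forecaster reasoned that trading pi bonds and the charge separation for new sigma bonds in a neutral ring should release a lot of energy.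

Convention before any energy: unless something else is named, an energy here is an electronic energy at ωB97M-V/def2-TZVP on geometries from B3LYP-D3(BJ)/def2-SVP in the gas phase, and a barrier is counted from the complex of the two partners. For the climb to the saddle point the calculation gives a barrier in electronic energy above the complex of the two partners at ωB97M-V/def2-TZVP//B3LYP-D3(BJ)/def2-SVP in the gas phase that comes to 13.1 kcal/mol. On that climb: the blind forecast of 25.0 kcal/mol for the barrier in electronic energy above the complex of the two partners at ωB97M-V/def2-TZVP//B3LYP-D3(BJ)/def2-SVP in the gas phase was 11.9 kcal/mol too high. The other end of the path lies at a reaction energy of -57.3 kcal/mol in electronic energy between the minima at the two ends of the path at ωB97M-V/def2-TZVP//B3LYP-D3(BJ)/def2-SVP in the gas phase. The blind forecast of -46.0 kcal/mol for the reaction energy in electronic energy between the minima at the two ends of the path at ωB97M-V/def2-TZVP//B3LYP-D3(BJ)/def2-SVP in the gas phase was 11.3 kcal/mol too high.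

Now the kinds of energy, one at a time. With the vibrational ground level included, going from electronic energy to electronic energy with zero-point energy at B3LYP-D3(BJ)/def2-SVP in the gas phase moves the barrier, counted from the complex of the two partners, by 0.6 kcal/mol, which counts as about the same. The enthalpy of activation is the gap in enthalpy between saddle point and starting minimum, meaning the electronic gap plus zero-point and thermal terms. Here going from electronic energy to enthalpy at B3LYP-D3(BJ)/def2-SVP in the gas phase moves the barrier, counted from the complex of the two partners, by 0.6 kcal/mol, which counts as about the same. Next step along, going from electronic energy to free energy (harmonic, 1 atm) at B3LYP-D3(BJ)/def2-SVP in the gas phase raises the barrier, counted from the complex of the two partners, by 4.7 kcal/mol. With the other handling of soft vibrations, going from electronic energy to free energy (low modes after Grimme, 1 atm) at B3LYP-D3(BJ)/def2-SVP in the gas phase raises the barrier, counted from the complex of the two partners, by 2.5 kcal/mol. At the other standard state I note a barrier in free energy (harmonic, 1 M) above the complex of the two partners at ωB97M-V/def2-TZVP//B3LYP-D3(BJ)/def2-SVP in the gas phase that comes to 17.8 kcal/mol.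

Same geometries, other methods: with the saddle point and the minima on both sides kept as optimised at B3LYP-D3(BJ)/def2-SVP, the barrier in electronic energy above the complex of the two partners in the gas phase comes to 9.7 kcal/mol at B3LYP-D3(BJ)/def2-SVP, 12.1 kcal/mol at B3LYP-D3(BJ)/def2-TZVP, 14.5 kcal/mol at ωB97X-D/def2-TZVP and 13.1 kcal/mol at ωB97M-V/def2-TZVP. Against the geometry's own method, in electronic energy in the gas phase, the change from B3LYP-D3(BJ)/def2-SVP to B3LYP-D3(BJ)/def2-TZVP//B3LYP-D3(BJ)/def2-SVP raises the barrier, counted from the complex of the two partners, by 2.4 kcal/mol. Likewise, in electronic energy in the gas phase, the change from B3LYP-D3(BJ)/def2-SVP to ωB97X-D/def2-TZVP//B3LYP-D3(BJ)/def2-SVP raises the barrier, counted from the complex of the two partners, by 4.8 kcal/mol.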